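`[CH2:7]=[NH+:3][CH2-:1].CO[C:8](C)=[CH2:4]`

Start with the bonds: C7-C4 and C1-C8 are the two that have to be made in `[CH2:7]=[NH+:3][CH2-:1].CO[C:8](C)=[CH2:4]>>CO[C@@:8]1(C)[CH2:1][NH:3][CH2:7][CH2:4]1`. The step drawn here, read from left to right, is a 1,3-dipolar cycloaddition of an azomethine ylide to an alkene. And what has to be broken? Nothing breaks outright: the double bonds C7-N3 and C4-C8 each drop to a single bond. What are the two molecules? The ylide is a chain of three atoms, C7, N3 and C1. You see C7 as a methylene end, double-bonded to N3; N3 carries a hydrogen and the formal positive charge; C1 is a methylene end with the formal negative charge. The alkene has C4 as its methylene end, and its other carbon, C8, bears a methoxy group and a methyl group. What is new in the product? A five-membered ring of C8, C1, N3, C7 and C4, with N3 now uncharged and C8 now a stereocentre that holds the methoxy and methyl groups. In this class two molecules meet at the saddle point; level, geometries and harmonic frequencies: B3LYP-D3(BJ)/def2-SVP; ideal gases, 298.15 K, 1 atm each; barriers count from the separated molecules. The Gibbs free energy of activation is the electronic barrier plus the changes in zero-point energy and thermal enthalpy, plus the entropy term, which is minus the temperature times the change in entropy. The electronic barrier of this step, 5.0 kcal/mol, becomes 18.5 kcal/mol in free energy: the correction amounts to +13.5 kcal/mol. +12.7 kcal/mol is the entropy term by itself: where two molecules moved and turned freely, one unit does so at the saddle point, and the rest has become vibration. Over 170 counted steps of the class: a median correction of +14.3 kcal/mol, +13.3 kcal/mol to +15.2 kcal/mol for four in five; this step's correction lies inside that range. To estimate a further step of this class, add 14.3 kcal/mol to its electronic barrier and expect to be within 1.0 kcal/mol, as for at least four in five counted steps. Here: 5.0 kcal/mol plus 14.3 kcal/mol makes 19.3 kcal/mol, against 18.5 kcal/mol computed: 0.8 kcal/mol apart, inside the margin.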